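All right, here is what we have on the board: `CC(C)[C:5](C(=[OH+])[C:2]1=[CH:8]CCC1)=[CH2:6]>>CC(C)[C+:5]1C(O)=[C:2]2CCC[C@@H:8]2[CH2:6]1`. Let us walk around the reacting atoms. C6 is a bare methylene end, doubly bonded to C5. C5 carries an isopropyl group and is joined to the carbon that bears the oxygen with the formal positive charge. On its other side that same carbon is joined to C2, and C2 is doubly bonded to C8, which carries one hydrogen. Both C2 and C8 belong to a ring. That ring has five atoms.

Now the right-hand side. One bond forms, C6-C8. C6-C5 drops to a single bond, and C2-C8 drops to a single bond. The formal charge now stands on C5, the oxygen has become a hydroxyl group, and the carbon bearing it is doubly bonded to C2. The new ring has five atoms and shares an edge with the old one.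

The step drawn here, read from left to right, is a Nazarov cyclisation.

So what do we want to ask of this step? How high is the climb to the saddle point? How far does that number move when the method changes, and when the ion gets a surrounding medium? And where does the path end?

Let us fix the convention: unless something else is named, barriers are counted from the reactant at its lowest located minimum and given in electronic energy, in the gas phase, at ωB97M-V/def2-TZVP//B3LYP-D3(BJ)/def2-SVP. Closing C6-C8 takes us over a barrier of 15.7 kcal/mol at ωB97M-V/def2-TZVP//B3LYP-D3(BJ)/def2-SVP in the gas phase, in electronic energy, above the reactant at its lowest located minimum.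

Next, the method. The barrier in electronic energy above the reactant at its lowest located minimum in the gas phase, always with the saddle point and the minima on both sides as optimised at B3LYP-D3(BJ)/def2-SVP, comes to 15.6 kcal/mol at B3LYP-D3(BJ)/def2-SVP, 15.2 kcal/mol at B3LYP-D3(BJ)/6-31G(d), 13.5 kcal/mol at PBE0-D3(BJ)/def2-TZVP, 16.1 kcal/mol at ωB97X-D/def2-TZVP and 15.7 kcal/mol at ωB97M-V/def2-TZVP. Now we take the comparisons one at a time. Set against B3LYP-D3(BJ)/def2-SVP, B3LYP-D3(BJ)/6-31G(d)//B3LYP-D3(BJ)/def2-SVP moves the barrier, counted from the reactant at its lowest located minimum, by 0.4 kcal/mol: the two values count as about the same; both barriers are in electronic energy in the gas phase. Here is the second: set against B3LYP-D3(BJ)/def2-SVP, PBE0-D3(BJ)/def2-TZVP//B3LYP-D3(BJ)/def2-SVP lowers the barrier, counted from the reactant at its lowest located minimum, by 2.1 kcal/mol; both barriers are in electronic energy in the gas phase. One more stands beside these: set against B3LYP-D3(BJ)/def2-SVP, ωB97X-D/def2-TZVP//B3LYP-D3(BJ)/def2-SVP moves the barrier, counted from the reactant at its lowest located minimum, by 0.5 kcal/mol: the two values count as about the same; both barriers are in electronic energy in the gas phase.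

Finally, we surround the ion with a continuum. At B3LYP-D3(BJ)/def2-SVP, in electronic energy, a conductor-like polarizable continuum model of acetonitrile in place of the gas phase lowers the barrier, counted from the reactant at its lowest located minimum, by 1.4 kcal/mol. With the second model, at B3LYP-D3(BJ)/def2-SVP, in electronic energy, the SMD (solvation model based on density) continuum model of acetonitrile in place of the gas phase lowers the barrier, counted from the reactant at its lowest located minimum, by 1.6 kcal/mol. Turning to the other solvent, at B3LYP-D3(BJ)/def2-SVP, in electronic energy, a conductor-like polarizable continuum model of toluene in place of the gas phase moves the barrier, counted from the reactant at its lowest located minimum, by 0.8 kcal/mol: the two values count as about the same. Its second model gives this: at B3LYP-D3(BJ)/def2-SVP, in electronic energy, the SMD (solvation model based on density) continuum model of toluene in place of the gas phase moves the barrier, counted from the reactant at its lowest located minimum, by 0.8 kcal/mol: the two values count as about the same.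

That leaves the end of the path, the fused cation on the right.

The step shows a -9.4 kcal/mol reaction energy at B3LYP-D3(BJ)/def2-SVP in the gas phase, in electronic energy, between the minima at the two ends of the path.

The ring closure has a -11.4 kcal/mol reaction energy at ωB97M-V/def2-TZVP//B3LYP-D3(BJ)/def2-SVP in the gas phase, in electronic energy, between the minima at the two ends of the path.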